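`CC(C)(C)O/[CH:6]=[CH:8]/[CH2:5][O:4][CH:3]=[CH2:7]`

A tert-butoxy group sits on C6, which carries one hydrogen and is double-bonded to C8. C8 also carries one hydrogen and is joined to the methylene carbon C5. C5 is bonded to the ether oxygen O4, and O4 is bonded in turn to C3, the inner carbon of a vinyl group whose end carbon is C7. The whole reaction reads `CC(C)(C)O/[CH:6]=[CH:8]/[CH2:5][O:4][CH:3]=[CH2:7]>>CC(C)(C)O[C@H:6]([CH2:7][CH:3]=[O:4])[CH:8]=[CH2:5]`. As drawn, from left to right, this step is a Claisen-type [3,3]-sigmatropic rearrangement of an allyl vinyl or allyl aryl ether, sulfide or amine.

The reactant is an open chain with no ring and no stereocentre: a vinyl group on one side of O4, and on the other side an allyl unit whose end carbon C6 bears the tert-butoxy group. The two carbons that have to meet are C7 and C6. C7-C6 forms, and it is the one new bond between atoms that were unconnected. O4-C5 breaks, and it is the one bond lost outright. Along the chain, C3-O4 rises to a double bond and C5-C8 rises to a double bond, while C7-C3 drops to a single bond and C8-C6 drops to a single bond. At the saddle point in the calculation, these six reacting atoms form a ring, a boat.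

The product, `[CH2:5]=[CH:8][C@@H:6]([CH2:7][CH:3]=[O:4])OC(C)(C)C`, is again an open chain. New in it are an aldehyde, with O4 as the carbonyl oxygen on C3, and an end vinyl group made of C8 and C5. C6 now bears one hydrogen, the tert-butoxy group, the methylene carbon C7 and the vinyl carbon C8, and it is a stereocentre, drawn as one enantiomer.

On geometries from B3LYP-D3(BJ)/def2-SVP throughout: electronic energies in the gas phase, with barriers from the reactant at its lowest located minimum. This step's barrier reads 28.4 kcal/mol at B3LYP-D3(BJ)/def2-SVP and 27.0 kcal/mol at B3LYP-D3(BJ)/def2-TZVP, a move by -1.4 kcal/mol. Its class, 2,091 steps computed alike, has a median of -1.3 kcal/mol for that change, with eight of ten from -2.2 kcal/mol to -0.1 kcal/mol: this step lies inside that span. What to allow for on a next step of this class computed alike: 1.2 kcal/mol around the barrier at B3LYP-D3(BJ)/def2-SVP with the class's median added, as in eight of ten or more of these steps. This step's own sum, 27.1 kcal/mol, misses its barrier at B3LYP-D3(BJ)/def2-TZVP by 0.1 kcal/mol: within the allowance. B3LYP-D3(BJ)/def2-TZVP puts this step's barrier too low: on the same geometries ωB97M-V/def2-TZVP gives 35.4 kcal/mol.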